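On the drawing `Fc1ccc([C:1]#[N+:8][O-:9])cc1.CS[C:2]#[C:7]C>>CS[c:2]1[c:1](-c2ccc(F)cc2)[n:8][o:9][c:7]1C` the bonds to make are C1-C2 and O9-C7, and the triple bonds to give up are C1-N8 and C2-C7. The step drawn here, read from left to right, is a 1,3-dipolar cycloaddition of a nitrile oxide to an alkyne. Take the left-hand molecule to begin with. `Fc1ccc([C:1]#[N+:8][O-:9])cc1` is an aryl nitrile oxide: a benzene ring with fluorine on one carbon and, para to it, the carbon C1. C1 is triple-bonded to N8, which carries the formal plus charge, and N8 is singly bonded to O9, which carries the formal minus charge. The partner, `CS[C:2]#[C:7]C`, is an internal alkyne with its triple bond between C2 and C7. C2 bears a methylthio group, attached through sulfur, and C7 bears a methyl group. Neither alkyne carbon carries a hydrogen, and neither does C1. Nothing is lost from either molecule: every atom of both ends up in the one product. The drawing pairs the ends in one particular way: C1, the carbon with the fluorophenyl group, bonds to C2, the carbon with the sulfur group, and O9 bonds to C7, the carbon with the methyl group. What is new in `CS[c:2]1[c:1](-c2ccc(F)cc2)[n:8][o:9][c:7]1C` is a five-membered ring, an isoxazole, made of C1, C2, C7, O9 and N8, with C1-N8 and C2-C7 now ring bonds and the formal charges gone. The substituents stay where they were, on C1, C2 and C7. N8-O9 is drawn single on both sides of the arrow. Both barriers are electronic energies in the gas phase, counted from the separated molecules, on geometries from B3LYP-D3(BJ)/def2-SVP. This step's barrier reads 10.2 kcal/mol at B3LYP-D3(BJ)/def2-SVP and 12.7 kcal/mol at B3LYP-D3(BJ)/def2-TZVP, a move by +2.5 kcal/mol. The class's own record, 111 steps computed alike: a median move of +2.8 kcal/mol, eight of ten from +2.2 kcal/mol to +3.8 kcal/mol: this step lies inside that span. A next step of this class computed alike: its barrier at B3LYP-D3(BJ)/def2-SVP plus the class's median, give or take 1.0 kcal/mol, is what to expect at B3LYP-D3(BJ)/def2-TZVP: it held in eight of ten or more of these steps. For this step the sum is 13.0 kcal/mol and the barrier at B3LYP-D3(BJ)/def2-TZVP 12.7 kcal/mol: 0.3 kcal/mol apart, within the allowance; with nothing added the two barriers lie 2.5 kcal/mol apart; this step is one of the 111 steps counted.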